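The forecaster saw only the drawn structures, the bonds that change, the level, the medium and the question put to it. It saw no number of the calculation: no energy, no length, no bond order. The step in front of it was `N#Cc1cccc(/[CH:3]=[CH:5]/[CH2:7][B:1](Cl)Cl)c1>>N#Cc1cccc([C@H:3]([CH:5]=[CH2:7])[B:1](Cl)Cl)c1`.

As drawn, from left to right, this step is a 1,3-borotropic shift of an allylboron compound.

What can be read off the drawing? On the left, boron carries two chlorines and is joined to the methylene carbon C7. C7 is joined to C5, and C5 is joined by a double bond to C3, which carries the benzene ring with its cyano group. On the right, boron sits on C3. C3 still carries the ring and a hydrogen, and C5 and C7 now form a terminal vinyl group. B1-C3 forms and B1-C7 breaks, while C7-C5 rises to a double bond and C5-C3 drops to a single bond. All of this happens inside one molecule; nothing enters or leaves.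

How high should the climb be, judged from the structures alone? The forecaster reasoned that the two chlorines would feed lone-pair density into the empty orbital of boron. It thought this should temper the acidity of boron and weaken the bridging contact with C3. That should place the barrier above that of the simplest allylboranes. The forecaster guessed one figure for the barrier from these arguments.

And the look of the transition state? The forecaster reasoned that the aryl ring would lose its conjugation with the double bond once boron moved to C3. It expected a terminal vinyl group to take the place of that conjugation, so the product should lie above the reactant. The forecaster argued that a shift running uphill should have a transition state displaced toward the product. It expected the forming B1-C3 to be a little shorter than the breaking B1-C7, and it guessed a length for each. The forecaster concluded that the transition state would be late.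

What does the calculation say of the climb? Energies are given in enthalpy at ωB97M-V/def2-TZVP//B3LYP-D3(BJ)/def2-SVP in the gas phase, unless something else is named, and a barrier is counted from the reactant at its lowest located minimum. The step comes with a reaction energy of 4.5 kcal/mol in enthalpy between the separate, relaxed molecules of the two sides at ωB97M-V/def2-TZVP//B3LYP-D3(BJ)/def2-SVP in the gas phase. The saddle point between the two ends has a single imaginary frequency of 357i cm-1, and the path runs in one stage. How high does that saddle point stand? Keeping the structures of the saddle point and of the minima on both sides as B3LYP-D3(BJ)/def2-SVP gave them, the barrier in enthalpy above the reactant at its lowest located minimum in the gas phase is 25.2 kcal/mol at B3LYP-D3(BJ)/def2-SVP, 27.6 kcal/mol at B3LYP/6-31G(d), 19.2 kcal/mol at M06-2X/6-31G(d), 23.6 kcal/mol at ωB97X-D/def2-TZVP and 21.7 kcal/mol at ωB97M-V/def2-TZVP. The blind forecast of 18.0 kcal/mol for the barrier in enthalpy above the reactant at its lowest located minimum at ωB97M-V/def2-TZVP//B3LYP-D3(BJ)/def2-SVP in the gas phase lies 3.7 kcal/mol under the calculated value.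

How stretched are the two bonds at the saddle point? The stretching starts from B1-C7 at 1.57 Å at the reactant end of the path. Next comes B1-C7 at 1.89 Å at the transition state. The forecast of 2.25 Å for B1-C7 is 0.36 Å longer than the calculated value. The new bond reaches B1-C3 at 1.58 Å at the product end of the path. On the way there the calculation has B1-C3 at 1.76 Å at the transition state. The forecast of 2.15 Å for B1-C3 is 0.39 Å longer than the calculated value. Side by side, B1-C7 at the transition state, 1.89 Å, is longer than B1-C3, 1.76 Å.

Which of the two bonds carries the motion across the saddle point? Of the stretching of the two forming and breaking bonds in the imaginary mode, B1-C3 makes up 33%, and of the stretching of the two forming and breaking bonds in the imaginary mode, B1-C7 makes up 67%.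

Where do the charges stand on the three atoms involved? The bond orders are of Wiberg's kind, in the IAO basis and the charges are IAO charges, at B3LYP-D3(BJ)/def2-SVP. The migrating atom appears as B1 with a charge of 0.19 e at the reactant end of the path and as B1 with a charge of 0.14 e at the transition state. The carbon that boron leaves appears as C7 with a charge of -0.40 e at the reactant end of the path and as C7 with a charge of -0.30 e at the transition state. The ring-bearing carbon appears as C3 with a charge of -0.14 e at the reactant end of the path and as C3 with a charge of -0.19 e at the transition state.

How far along is each bond at the saddle point? The two bonds to boron carry a bond order of 0.62 for B1-C3 and a bond order of 0.52 for B1-C7. In the carbon chain stand a bond order of 1.35 for C7-C5 and a bond order of 1.17 for C5-C3. B1-C3 has made 65% of its change in bond order, and B1-C7 has made 48% of its change in bond order. At the transition state, B1-C3 is further along than B1-C7. On average the two forming and breaking bonds stand at 57% of their change in bond order at the transition state. The blind forecast that the transition state would be late does not hold: the saddle point is central.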